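`C[C:5](=[CH2:1])[N-:7][N+:8]#[C:9]c1cccc(C#N)c1`

A: The bond to make is C9-C1, and `C[C:5](=[CH2:1])[N-:7][N+:8]#[C:9]c1cccc(C#N)c1>>C[C:5]1=[N:7][N:8]=[C:9](c2cccc(C#N)c2)[CH2:1]1` draws it. C5-C1 drops to a single bond, N7-C5 rises to a double bond, and C9-N8 goes from triple to double as drawn. The reactant carries a formal negative charge on N7 and a formal positive charge on N8. The product `CC1=NN=C(c2cccc(C#N)c2)C1` carries no formal charges and is a five-membered ring. The step drawn here, read from left to right, is a 1,5-electrocyclisation of an N-vinyl nitrile imine.

B: So one new bond and a reshuffle of the others. How high is the climb to the saddle point? And which number do we call the barrier, when there are several kinds of energy and several levels to quote?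

A: Fix the convention: unless the sentence names something else, read every energy as electronic energy at ωB97M-V/def2-TZVP on geometries from B3LYP-D3(BJ)/def2-SVP in the gas phase and every barrier as measured from the reactant at its lowest located minimum. For this step the calculation gives a barrier that comes to 13.1 kcal/mol in electronic energy above the reactant at its lowest located minimum at ωB97M-V/def2-TZVP//B3LYP-D3(BJ)/def2-SVP in the gas phase.

B: That is the bare electronic energy. Where does the barrier stand once zero-point energy comes in?

A: The step then has a barrier that comes to 12.4 kcal/mol in electronic energy with zero-point energy above the reactant at its lowest located minimum at ωB97M-V/def2-TZVP//B3LYP-D3(BJ)/def2-SVP in the gas phase.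

B: Enthalpy is the next kind. What exactly is that quantity for a saddle point?

A: The enthalpy of activation is the enthalpy of the saddle point minus that of the reactant, each being the electronic energy plus zero-point energy, thermal energy and the pressure-volume term. This step comes to a barrier that comes to 11.8 kcal/mol in enthalpy above the reactant at its lowest located minimum at ωB97M-V/def2-TZVP//B3LYP-D3(BJ)/def2-SVP in the gas phase.

B: Now free energy, with the harmonic treatment.

A: That treatment yields a barrier that comes to 13.9 kcal/mol in free energy (harmonic, 1 atm) above the reactant at its lowest located minimum at ωB97M-V/def2-TZVP//B3LYP-D3(BJ)/def2-SVP in the gas phase.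

B: And with the low modes handled after Grimme?

A: That version has a barrier that comes to 13.3 kcal/mol in free energy (low modes after Grimme, 1 atm) above the reactant at its lowest located minimum at ωB97M-V/def2-TZVP//B3LYP-D3(BJ)/def2-SVP in the gas phase.

B: The standard state is the remaining switch. What do the two treatments give with the other one?

A: The harmonic treatment comes out as a barrier that comes to 13.9 kcal/mol in free energy (harmonic, 1 M) above the reactant at its lowest located minimum at ωB97M-V/def2-TZVP//B3LYP-D3(BJ)/def2-SVP in the gas phase. The Grimme treatment carries a barrier that comes to 13.3 kcal/mol in free energy (low modes after Grimme, 1 M) above the reactant at its lowest located minimum at ωB97M-V/def2-TZVP//B3LYP-D3(BJ)/def2-SVP in the gas phase.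

B: Keep the geometries and change the level. What then?

A: The barrier in electronic energy above the reactant at its lowest located minimum in the gas phase, always with the saddle point and the minima on both sides as optimised at B3LYP-D3(BJ)/def2-SVP, comes to 16.9 kcal/mol at B3LYP-D3(BJ)/def2-SVP, 15.8 kcal/mol at B3LYP-D3(BJ)/def2-TZVP, 18.1 kcal/mol at M06-2X/def2-TZVP, 14.6 kcal/mol at ωB97X-D/6-311+G(d,p) and 13.1 kcal/mol at ωB97M-V/def2-TZVP.

B: Measure those against the level of the geometries, one at a time. What about the larger basis with the same functional?

A: Here, from B3LYP-D3(BJ)/def2-SVP to B3LYP-D3(BJ)/def2-TZVP//B3LYP-D3(BJ)/def2-SVP the barrier, counted from the reactant at its lowest located minimum, falls by 1.1 kcal/mol; both barriers are in electronic energy in the gas phase.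

B: And the two other functionals?

A: For the one, from B3LYP-D3(BJ)/def2-SVP to M06-2X/def2-TZVP//B3LYP-D3(BJ)/def2-SVP the barrier, counted from the reactant at its lowest located minimum, rises by 1.2 kcal/mol; both barriers are in electronic energy in the gas phase. For the other, from B3LYP-D3(BJ)/def2-SVP to ωB97X-D/6-311+G(d,p)//B3LYP-D3(BJ)/def2-SVP the barrier, counted from the reactant at its lowest located minimum, falls by 2.3 kcal/mol; both barriers are in electronic energy in the gas phase.

B: Where does the step lead, once C9-C1 has closed the ring?

A: The geometry level has a -41.6 kcal/mol reaction energy in electronic energy between the minima at the two ends of the path at B3LYP-D3(BJ)/def2-SVP in the gas phase. The path ends with a -53.4 kcal/mol reaction energy in electronic energy between the minima at the two ends of the path at ωB97M-V/def2-TZVP//B3LYP-D3(BJ)/def2-SVP in the gas phase.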